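Both reactions take the same alkyne, `C#CCl`, to a five-membered ring. The acetyl member runs `C/[N+:1]([CH2-:7])=[CH:2]\[C:3](C)=O.Cl[C:5]#[CH:4]>>C[N:1]1[CH2:7][CH:4]=[C:5](Cl)[C@@H:2]1[C:3](C)=O`; the vinyl member runs `C=C/[CH:2]=[N+:1](\C)[CH2-:7].Cl[C:5]#[CH:4]>>C=C[C@@H:2]1[N:1](C)[CH2:7][CH:4]=[C:5]1Cl`. In each, two bonds form, C2-C5 and C7-C4, and N1, with its methyl group, ends up in the ring in both reactions. C7 is the methylene end, C5 bears the chlorine and C4 the hydrogen of the alkyne.

One thing differs: the group on C2, acetyl in one reaction, vinyl in the other. That group sits directly on a reacting atom: C2 is one of the carbons that picks up a new bond. What does swapping the group do to the barrier? Does the change stay at C2, or does it reach the other end of the molecule, at C7?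

For the energies, the level is ωB97M-V/def2-TZVP//B3LYP-D3(BJ)/def2-SVP in the gas phase, the energies are given in electronic energy and a barrier is counted from the separated molecules, unless something else is named. Between the two reactions, from the acetyl member to the vinyl member the barrier in electronic energy above the separated molecules at ωB97M-V/def2-TZVP//B3LYP-D3(BJ)/def2-SVP in the gas phase goes down by 4.9 kcal/mol, from 4.5 kcal/mol to -0.4 kcal/mol. A second pair of barriers stands beside these: the barrier in electronic energy above the separated molecules at B3LYP-D3(BJ)/def2-SVP in the gas phase for the vinyl member, -2.4 kcal/mol, is lower than that for the acetyl member, 1.1 kcal/mol.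

Now the two transition states. By bond order is meant the Wiberg bond order in the IAO basis, by charge the IAO charge, at B3LYP-D3(BJ)/def2-SVP. The transition state is early in both members. The group stands on C2. The bond to ask about next is C2-C5, then C7-C4. Which of the two has come further in each reaction? In the calculation, at the transition state of the acetyl member, C7-C4 and C2-C5 are about equally far along, and at the transition state of the vinyl member, C7-C4 and C2-C5 are about equally far along. Set side by side, the two members are about the same in the share of its change in bond order that C2-C5 has made, the share of its change in bond order that C7-C4 has made, the charge on C5 and the charge on C4, all at the transition state.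

Where does each step end? The reaction energy in electronic energy between the separate, relaxed molecules of the two sides at ωB97M-V/def2-TZVP//B3LYP-D3(BJ)/def2-SVP in the gas phase for the acetyl member, -80.2 kcal/mol, is higher than that for the vinyl member, -91.2 kcal/mol.

Back at the transition state, the charges come next. At C2, the atom carrying the group, the charge on C2 at the transition state of the vinyl member, -0.13 e, is more positive than that at the transition state of the acetyl member, -0.19 e. At C7, the other end of the molecule, the charge on C7 at the transition state of the vinyl member, -0.28 e, is more negative than that at the transition state of the acetyl member, -0.22 e. Does the charge on C7 at the transition state go along with the barrier here?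

In this pair the lower barrier in electronic energy above the separated molecules at ωB97M-V/def2-TZVP//B3LYP-D3(BJ)/def2-SVP in the gas phase goes with the more negative charge on C7 at the transition state.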